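Notes on one fork: acetyl on the diazo side, isopropyl on the alkyne side. In `CC(=O)[CH:4]=[N+:8]=[N-:7]` the carbon C4 bears an acetyl group and one hydrogen, and it is bonded to N8, which is bonded to the terminal nitrogen N7. In `CC(C)[C:1]#[CH:3]` the triple bond C1-C3 has the isopropyl group on C1 and a bare hydrogen on C3. Each molecule offers two ends, so there are two ways to join them, and both close a ring of five atoms.

One way is the substituted carbon at carbon path, `CC(=O)[CH:4]=[N+:8]=[N-:7].CC(C)[C:1]#[CH:3]>>CC(=O)[C@@H:4]1[N:8]=[N:7][CH:3]=[C:1]1C(C)C`. Here C4-C1 forms and N7-C3 forms, and the result is `CC(=O)[C@@H:4]1[N:8]=[N:7][CH:3]=[C:1]1C(C)C`. Going round that ring gives C4, N8, N7, C3, C1 and back to C4, with the isopropyl-bearing carbon beside the acetyl-bearing C4. The other way is the substituted carbon at nitrogen path, `CC(=O)[CH:4]=[N+:8]=[N-:7].CC(C)[C:1]#[CH:3]>>CC(=O)[C@H:4]1[N:8]=[N:7][C:1](C(C)C)=[CH:3]1`. Here C4-C3 forms and N7-C1 forms, and the result is `CC(=O)[C@@H:4]1[CH:3]=[C:1](C(C)C)[N:7]=[N:8]1`. Its ring goes C4, N8, N7, C1, C3 and back to C4, with the isopropyl-bearing carbon bonded to N7 and the hydrogen-bearing C3 beside C4. On both paths C4-N8 drops to a single bond and C1-C3 drops from a triple to a double bond. Both products keep the acetyl group and a hydrogen on C4, now a ring carbon. Same two molecules, same count of new bonds; only the pairing of the ends differs.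

The forecaster reasoned that the carbon end C4 would carry the largest orbital coefficient of the diazo molecule. It thought that the alkyne coefficients would be larger on the unsubstituted C3 than on C1. The forecaster reasoned that this would pair C4 with C3 and N7 with C1. It argued that the other pairing would bring the acetyl group on C4 into direct contact with the branched isopropyl group on C1 at the forming bond. With the pairing of C4 and C3, the isopropyl group would face only the bare nitrogen N7. The forecaster expected that the substituted carbon at nitrogen path would have the lower barrier.

Unless something else is named, an energy here is an electronic energy at ωB97M-V/def2-TZVP on geometries from B3LYP-D3(BJ)/def2-SVP in the gas phase, and a barrier is counted from the separated molecules. The blind forecast that the substituted carbon at nitrogen path would have the lower barrier does not hold: the barrier in electronic energy above the separated molecules at ωB97M-V/def2-TZVP//B3LYP-D3(BJ)/def2-SVP in the gas phase on the substituted carbon at nitrogen path, 18.0 kcal/mol, and that on the substituted carbon at carbon path, 18.9 kcal/mol, are about the same.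

Now the saddle points. In both, the reacting atoms form a ring of five atoms, and the non-reacting carbonyl group on C4 is s-trans. The bond orders are of Wiberg's kind, in the IAO basis, at B3LYP-D3(BJ)/def2-SVP. Taking the substituted carbon at carbon path, C4-C1 has covered 29% of the way to its product bond order at the transition state of the substituted carbon at carbon path, and N7-C3 has covered 28% of the way to its product bond order. Put in one line, C4-C1 and N7-C3 are about equally far along at the transition state of the substituted carbon at carbon path. The same question for the substituted carbon at nitrogen path: C4-C3 has covered 31% of the way to its product bond order at the transition state of the substituted carbon at nitrogen path, and N7-C1 has covered 25% of the way to its product bond order.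

Back to the two barriers, now as a gap: the barrier in electronic energy above the separated molecules at ωB97M-V/def2-TZVP//B3LYP-D3(BJ)/def2-SVP in the gas phase of the substituted carbon at carbon path and that of the substituted carbon at nitrogen path lie 0.9 kcal/mol apart, which counts as about the same. Set side by side, the substituted carbon at nitrogen path and the substituted carbon at carbon path lie too close to name a winner.

Where do the two saddle points sit on their paths? The transition state is early in both paths, and the mean share of their change in bond order that the two forming bonds have made at the transition state of the substituted carbon at nitrogen path, 28%, and that at the transition state of the substituted carbon at carbon path, 28%, are about the same. And how even are the two forming bonds within each one? The synchronicity at the transition state of the substituted carbon at nitrogen path, 0.90, is smaller than that at the transition state of the substituted carbon at carbon path, 1.00.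

Two checks remain. For the two products, the reaction energy in electronic energy between the separate, relaxed molecules of the two sides at ωB97M-V/def2-TZVP//B3LYP-D3(BJ)/def2-SVP in the gas phase on the substituted carbon at nitrogen path, -50.1 kcal/mol, and that on the substituted carbon at carbon path, -49.6 kcal/mol, are about the same. Last, the pair of barriers from the method that supplied the geometries: the barrier in electronic energy above the separated molecules at B3LYP-D3(BJ)/def2-SVP in the gas phase on the substituted carbon at nitrogen path, 14.4 kcal/mol, and that on the substituted carbon at carbon path, 14.5 kcal/mol, are about the same.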